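We look first at the groups around the reacting atoms in `C[CH2:6][OH:8].FC(F)(F)Oc1cccc([CH:4]=[O:3])c1>>C[CH:6]=[O:8].FC(F)(F)Oc1cccc([CH2:4][OH:3])c1`. On the left, C6 carries a methyl group, H6 and the oxygen O8, and O8 carries H8. C4 is an aldehyde carbon, double-bonded to O3 and joined to a benzene ring. That ring carries a trifluoromethoxy group meta to C4.

As drawn, from left to right, this step is an uncatalysed transfer of two hydrogens from an alcohol to a carbonyl group.

Reading the two sides against each other, we see H6-C6 and O8-H8 break while H6-C4 and H8-O3 form. In the drawing, C6-O8 rises to a double bond and C4-O3 drops to a single bond.

What should this cost? From the structures one would expect such a transfer to be costly in the gas phase. The forecaster reasoned that H6 would travel between two carbons with no strong polarisation toward it. The forecaster assumed that the cyclic arrangement would force the carbonyl and hydroxyl groups into an awkward geometry. It reasoned that no Lewis acid would be present to lower the carbonyl's acceptor level. The forecaster thought that the trifluoromethoxy group would make C4 a somewhat better acceptor of H6, and it judged that effect to be limited by the meta position.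

For the energy of the whole step, the forecaster reasoned that the conjugation of the carbonyl with the ring would be lost once C4 became saturated. It expected the aldehyde formed at C6 to gain nothing comparable. The forecaster concluded that the step would be slightly uphill.

Now we ask how high the climb is, and we fix our terms: unless something else is named, barriers are counted from the complex of the two partners and given in electronic energy, in the gas phase, at ωB97M-V/def2-TZVP//B3LYP-D3(BJ)/def2-SVP. For this saddle point the calculation gives a barrier of 36.2 kcal/mol above the complex of the two partners, in electronic energy at ωB97M-V/def2-TZVP//B3LYP-D3(BJ)/def2-SVP in the gas phase.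

The blind forecast of 43.0 kcal/mol for the barrier in electronic energy above the complex of the two partners at ωB97M-V/def2-TZVP//B3LYP-D3(BJ)/def2-SVP in the gas phase came out 6.8 kcal/mol too high.

Let us go through the levels side by side: with the saddle point and the minima on both sides kept as optimised at B3LYP-D3(BJ)/def2-SVP, the barrier in electronic energy above the complex of the two partners in the gas phase comes to 32.7 kcal/mol at B3LYP-D3(BJ)/def2-SVP, 36.8 kcal/mol at M06-2X/6-31G(d), 29.0 kcal/mol at PBE0-D3(BJ)/def2-TZVP, 35.1 kcal/mol at ωB97X-D/def2-TZVP and 36.2 kcal/mol at ωB97M-V/def2-TZVP.

Taking the shifts one at a time, in electronic energy in the gas phase, the change from B3LYP-D3(BJ)/def2-SVP to M06-2X/6-31G(d)//B3LYP-D3(BJ)/def2-SVP raises the barrier, counted from the complex of the two partners, by 4.1 kcal/mol. Next on the board, in electronic energy in the gas phase, the change from B3LYP-D3(BJ)/def2-SVP to PBE0-D3(BJ)/def2-TZVP//B3LYP-D3(BJ)/def2-SVP lowers the barrier, counted from the complex of the two partners, by 3.7 kcal/mol. And for our third entry, in electronic energy in the gas phase, the change from B3LYP-D3(BJ)/def2-SVP to ωB97X-D/def2-TZVP//B3LYP-D3(BJ)/def2-SVP raises the barrier, counted from the complex of the two partners, by 2.4 kcal/mol.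

Where does the step lead? The path closes with a 3.4 kcal/mol reaction energy between the minima at the two ends of the path, in electronic energy at B3LYP-D3(BJ)/def2-SVP in the gas phase. It also carries a 1.6 kcal/mol reaction energy between the minima at the two ends of the path, in electronic energy at ωB97M-V/def2-TZVP//B3LYP-D3(BJ)/def2-SVP in the gas phase.

The blind forecast of 3.0 kcal/mol for the reaction energy in electronic energy between the minima at the two ends of the path at ωB97M-V/def2-TZVP//B3LYP-D3(BJ)/def2-SVP in the gas phase came out 1.4 kcal/mol too high, which counts as a hit.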